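We have two bonds to make in `C[C:7]#[N+:1][CH2-:4].CCC(=O)/[CH:9]=[CH:8]\C>>CCC(=O)[C@H:9]1[C:7](C)=[N:1][CH2:4][C@H:8]1C`, and they are C7-C9 and C4-C8, while C9-C8 drops to a single bond. Nothing on the board breaks outright.

As drawn, from left to right, this step is a 1,3-dipolar cycloaddition of a nitrile ylide to an alkene.

Let us read the two partners slowly. On the left stands `[CH2-:4][N+:1]#[C:7]C`. Its C7 carries a methyl group and is tied to N1 by a triple bond as drawn; N1 bears the formal positive charge, and C4 is a methylene end with the formal negative charge. Beside it stands `C/[CH:8]=[CH:9]\C(=O)CC`. Here C9 and C8 share the double bond, C9 carries the carbonyl group with its ethyl group, and C8 carries a methyl group.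

Now we draw the new connections. C7 joins C9 and C4 joins C8, so a ring closes through N1. The structure on the right, `CCC(=O)[C@H:9]1[C:7](C)=[N:1][CH2:4][C@H:8]1C`, holds a five-membered ring with four carbons and one nitrogen. In that drawing C7 and N1 are linked by a double bond, the two formal charges are gone, C4 is a plain methylene group, and C9 and C8 are stereocentres.

So much can be read from the drawing alone. For the energies we now need, unless something else is named, barriers are counted from the complex of the two partners and given in electronic energy, in the gas phase, at B3LYP-D3(BJ)/def2-SVP. As for how far each bond has come, the bond orders are of Wiberg's kind, in the IAO basis and the charges are IAO charges.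

Put a finger on C7 and C9, and on C4 and C8. The point at 26% of the stretch of the path in which the bonds change has an electronic energy at B3LYP-D3(BJ)/def2-SVP in the gas phase of 5.0 kcal/mol above the complex of the two partners, with 2.62 Å for C7-C9 (bond order 0.10), 2.52 Å for C4-C8 (0.19).

Where does the transition state lie? The transition state comes at 33% of the stretch of the path in which the bonds change.

How high does it stand? The climb comes out as a barrier of 5.3 kcal/mol in electronic energy above the complex of the two partners at B3LYP-D3(BJ)/def2-SVP in the gas phase. A second calculation on the same structure gives a barrier of 6.4 kcal/mol in electronic energy above the complex of the two partners at ωB97M-V/def2-TZVP//B3LYP-D3(BJ)/def2-SVP in the gas phase.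

Is this transition state early or late? At the transition state the two forming bonds stand, on average, at 21% of their change in bond order; under 40% counts as early and over 60% as late, so it is early; the per cent of the stretch measures something else, the place on the way.

The path runs in one stage.

We go on along the path and return to C7 and C9, and to C4 and C8. The point at 98% of the stretch of the path in which the bonds change has an electronic energy at B3LYP-D3(BJ)/def2-SVP in the gas phase of 47.4 kcal/mol below the complex of the two partners, with 1.70 Å for C7-C9 (bond order 0.87), 1.56 Å for C4-C8 (0.96). At 98% of that stretch the path is not yet at its end: the energy there lies 15.2 kcal/mol above the minimum at the product end of the path. For the full step we have a -62.6 kcal/mol reaction energy in electronic energy between the minima at the two ends of the path at B3LYP-D3(BJ)/def2-SVP in the gas phase. For steps of this kind the more reliable ωB97M-V/def2-TZVP puts the reaction energy about 8 kcal/mol lower than B3LYP-D3(BJ)/def2-SVP does, which would make it about -71 kcal/mol for this step.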